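Question: in `CC[C:8]#[N+:7][O-:4].CO/[CH:2]=[CH:1]/C=O>>CC[C:8]1=[N:7][O:4][C@H:1](C=O)[C@H:2]1OC`, which bonds between the labelled atoms have to be made, which have to change, and what does each reacting atom carry? The step drawn here, read from left to right, is a 1,3-dipolar cycloaddition of a nitrile oxide to an alkene.

The bonds to be made are C8-C2 and O4-C1, and no bond breaks outright as drawn. C8-N7 drops to a double bond from the triple bond of the reactant, and C2-C1 drops to a single bond. N7-O4 is drawn as a single bond on both sides of the arrow.

The nitrile oxide `CC[C:8]#[N+:7][O-:4]` is a chain in which C8 is triple-bonded to N7 and N7 is singly bonded to O4. N7 carries a formal positive charge and O4 a formal negative charge. C8 carries an ethyl group, and O4 is terminal, with no further substituent. The alkene `CO/[CH:2]=[CH:1]/C=O` has its double bond between C1 and C2, and each of these carbons carries one hydrogen. C2 also carries a methoxy group, joined through its oxygen, and C1 carries a formyl group, joined through its carbonyl carbon. These two groups stand trans across the double bond as drawn.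

The two ends of the nitrile oxide are the atoms that meet the alkene: C8 meets C2, the carbon with the methoxy group, and O4 meets C1, the carbon with the formyl group. The ethyl, methoxy and formyl groups are carried through intact.

The product `CC[C:8]1=[N:7][O:4][C@H:1](C=O)[C@H:2]1OC` has no formal charges and holds a new five-membered ring of C8, N7, O4, C1 and C2. C1 now bears O4 beside its formyl group, C2 bears C8 beside its methoxy group, and both are drawn as stereocentres.

The geometries come from B3LYP-D3(BJ)/def2-SVP; the barriers, electronic energies in the gas phase, count from the separated molecules. This step's barrier reads 11.2 kcal/mol at B3LYP-D3(BJ)/def2-SVP and 15.6 kcal/mol at B3LYP-D3(BJ)/def2-TZVP, a move by +4.4 kcal/mol. Of its class 1,453 steps are computed alike: for them that move has a median of +2.9 kcal/mol, and eight of ten lie between +2.1 kcal/mol and +4.0 kcal/mol: this step lies over the upper end of that span. In eight of ten or more of these steps the class's median, added to the barrier at B3LYP-D3(BJ)/def2-SVP, gave the barrier at B3LYP-D3(BJ)/def2-TZVP to within 1.1 kcal/mol: on a next step of the class computed alike allow for that much. Held against this step: the sum, 14.1 kcal/mol, lies 1.5 kcal/mol from the barrier at B3LYP-D3(BJ)/def2-TZVP, 15.6 kcal/mol: outside the allowance.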